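Look at the two molecules before anything else. The diene is `C[C:5]1=[CH:3]C[CH:6]=[CH:7]1`, a ring of five carbons drawn with two double bonds. What sits on the reacting atoms? C5 carries a methyl group; C3 and C6, the two ends of the diene unit, each carry one hydrogen and are joined through the ring's methylene carbon. The partner is `O=C[CH:8]=[CH2:9]`: C8 bears the aldehyde group, and C9 is a plain methylene end.

Now read the product, `C[C:5]1=[CH:7][C@H:6]2C[C@@H:3]1[CH2:9][C@H:8]2C=O`. Which bonds are new? C3-C9 forms and C6-C8 forms, so the methylene end of the aldehyde partner lands on the diene end next to the methyl-bearing C5. Within the diene, C3-C5 drops to a single bond and C7-C6 drops to a single bond, while C5-C7 rises to a double bond. In the other partner, C9-C8 drops to a single bond. At the saddle point the reacting atoms form a ring of six atoms, and the arrangement is endo, with the aldehyde partner s-cis.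

Where do the geometries come from? The saddle point and the minima on both sides were optimised at B3LYP-D3(BJ)/def2-SVP, and every other level is a single point on those structures. How high is the barrier, and what does the number become when the level changes? You need a convention before any number: energies are given in electronic energy at B3LYP-D3(BJ)/def2-SVP in the gas phase, unless something else is named, and a barrier is counted from the separated molecules.

Start with the geometry's own level, where the calculation finds a barrier of 4.1 kcal/mol in electronic energy above the separated molecules at B3LYP-D3(BJ)/def2-SVP in the gas phase. The step ends with a reaction energy of -27.7 kcal/mol in electronic energy between the separate, relaxed molecules of the two sides at B3LYP-D3(BJ)/def2-SVP in the gas phase.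

What comes of the closest relatives by name? One of them yields a barrier of 13.5 kcal/mol in electronic energy above the separated molecules at B3LYP/6-31G(d)//B3LYP-D3(BJ)/def2-SVP in the gas phase. As for the shift, set against B3LYP-D3(BJ)/def2-SVP, B3LYP/6-31G(d)//B3LYP-D3(BJ)/def2-SVP raises the barrier, counted from the separated molecules, by 9.4 kcal/mol, both in electronic energy in the gas phase. The other relative keeps the name and takes another basis set, and you get a barrier of 8.4 kcal/mol in electronic energy above the separated molecules at B3LYP-D3(BJ)/def2-TZVP//B3LYP-D3(BJ)/def2-SVP in the gas phase. Here set against B3LYP-D3(BJ)/def2-SVP, B3LYP-D3(BJ)/def2-TZVP//B3LYP-D3(BJ)/def2-SVP raises the barrier, counted from the separated molecules, by 4.4 kcal/mol, both in electronic energy in the gas phase.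

Next in line is a level with a different name, and on the same geometries you obtain a barrier of 8.0 kcal/mol in electronic energy above the separated molecules at M06-2X/6-311+G(d,p)//B3LYP-D3(BJ)/def2-SVP in the gas phase. For this one, set against B3LYP-D3(BJ)/def2-SVP, M06-2X/6-311+G(d,p)//B3LYP-D3(BJ)/def2-SVP raises the barrier, counted from the separated molecules, by 3.9 kcal/mol, both in electronic energy in the gas phase.

Two levels remain. What does each do to the number you started with? For one, set against B3LYP-D3(BJ)/def2-SVP, ωB97X-D/def2-SVP//B3LYP-D3(BJ)/def2-SVP raises the barrier, counted from the separated molecules, by 3.7 kcal/mol, both in electronic energy in the gas phase. For the other, set against B3LYP-D3(BJ)/def2-SVP, ωB97M-V/def2-TZVP//B3LYP-D3(BJ)/def2-SVP raises the barrier, counted from the separated molecules, by 6.6 kcal/mol, both in electronic energy in the gas phase.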